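A: Start with the reactant, `C/N=[C:3](\C)[N:7](N)[C:6](C)=[CH2:4]`. N7 carries three things: an amino group, the amidine carbon C3, and the vinyl carbon C6. C3 has a methyl group and is doubly bonded to a nitrogen that bears a methyl group. C6 has a methyl group as well, and a double bond to the terminal methylene C4.

B: And the product, `C/N=[C:3](\C)[CH2:4]/[C:6](C)=[N:7]/N`?

A: There C3 sits on C4, which is now a methylene bridge between C3 and C6. N7 keeps its amino group and is doubly bonded to C6. The imidoyl group has moved from nitrogen to carbon.

B: List the bonds, then.

A: C4-C3 forms. C3-N7 breaks. C6-N7 rises to a double bond, and C4-C6 drops to a single bond. The reacting atoms C3, C4, C6 and N7 form a ring of four atoms at the transition state.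

B: Three questions. How high is the barrier? Where on the path does the transition state lie? And how do the forming and the breaking bond stand relative to each other there?

A: Conventions before any number: charges are IAO charges and bond orders are Wiberg bond orders in the IAO basis. Also, energies are given in electronic energy at B3LYP-D3(BJ)/def2-SVP in the gas phase, unless something else is named, and a barrier is counted from the minimum at the reactant end of the path.

B: Then take a point in the middle of the path. What are the distance from C4 to C3 and the state of the bond from C3 to N7 there?

A: In the calculation, at 50% of the stretch of the path in which the bonds change the electronic energy at B3LYP-D3(BJ)/def2-SVP in the gas phase is 53.5 kcal/mol above the minimum at the reactant end of the path, with C4-C3 at 1.97 Å (bond order 0.45), C3-N7 at 1.51 Å (0.84).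

B: Is that the top?

A: The computed path says the transition state lies at 58% of the stretch of the path in which the bonds change. By bond changes, judged by how far the bond changes have come, the transition state is central.

B: The height, then.

A: The saddle point stands for a barrier of 56.3 kcal/mol in electronic energy above the minimum at the reactant end of the path at B3LYP-D3(BJ)/def2-SVP in the gas phase. A single-point energy on the same geometry yields a barrier of 54.5 kcal/mol in electronic energy above the minimum at the reactant end of the path at ωB97M-V/def2-TZVP//B3LYP-D3(BJ)/def2-SVP in the gas phase.

B: My third question: the two bonds at the saddle point.

A: The bond orders show that at the transition state, C3-N7 is less advanced than C4-C3. For the halfway marks, C4-C3 is half changed at 52% of the stretch of the path in which the bonds change, and C3-N7 is half changed at 67% of that stretch.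

B: Does the path show any pause between these changes?

A: Along the path the bonds change in one stage.

B: Then look at the product end. What is left between C3 and N7, and what does the new carbon-carbon bond look like?

A: Close to the end of the stretch, at 99% of the stretch of the path in which the bonds change the electronic energy at B3LYP-D3(BJ)/def2-SVP in the gas phase is 25.0 kcal/mol above the minimum at the reactant end of the path, with C4-C3 at 1.54 Å (bond order 0.97), C3-N7 at 2.18 Å (0.09).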